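Let me read the step as drawn. `C[C:5]#[N+:2][S-:1].C[C:6](C)=[CH:8]OC(F)(F)F>>C[C:5]1=[N:2][S:1][C:6](C)(C)[C@@H:8]1OC(F)(F)F`

On the left, C5 carries a methyl group. C5 is triply bonded to N2, and N2 is bonded to S1. N2 holds the positive formal charge and S1 the negative one. So the reacting chain runs C5, N2, S1, with C5 and S1 at its ends. The other molecule has a double bond between C6 and C8. C6 carries two methyl groups and no hydrogen. C8 carries one hydrogen and an oxygen, and that oxygen bears a trifluoromethyl group.

As drawn, from left to right, this step is a 1,3-dipolar cycloaddition of a nitrile sulfide to an alkene.

Now I read the labels on the right. C5 is bonded to C8 there, and S1 is bonded to C6. Those are the two bonds that form. C8-C6 drops to a single bond. C5-N2 is triple on the left and double on the right. N2 and S1 stay bonded to each other. Both formal charges are gone on the right. C6 ends with four single bonds: two to its methyl groups, one to S1 and one to C8. C5 ends with bonds to its methyl group, N2 and C8. Every atom of both molecules stays in the product. The product holds a five-membered ring. C8 is a stereocentre, as drawn.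

That settles what I can read off. I want to know where the highest point of the path lies, and what its height is. I take the path from the reactant end, and I fix my terms. What follows is electronic energy at B3LYP-D3(BJ)/def2-SVP in the gas phase wherever nothing else is named, with each barrier counted from the complex of the two partners. The charges are IAO charges and the bond orders are of Wiberg's kind, in the IAO basis.

I look at C5 and C8, then at S1 and C6. 24% into the stretch of the path in which the bonds change, the electronic energy at B3LYP-D3(BJ)/def2-SVP in the gas phase stands at 16.8 kcal/mol above the complex of the two partners; C5-C8 is 2.29 Å long (bond order 0.20), S1-C6 is 2.83 Å long (0.17).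

Where does the transition state lie? The transition state lies at 32% of the stretch of the path in which the bonds change. Judged by how far the bond changes have come, the transition state is early. Along the path the bonds change in one stage.

How high is the barrier? The calculation gives a 17.4 kcal/mol barrier in electronic energy above the complex of the two partners at B3LYP-D3(BJ)/def2-SVP in the gas phase. Beside it comes a 20.0 kcal/mol barrier in electronic energy above the complex of the two partners at ωB97M-V/def2-TZVP//B3LYP-D3(BJ)/def2-SVP in the gas phase.

I go on along the path and look again at C5-C8 and S1-C6. 52% into the stretch of the path in which the bonds change, the electronic energy at B3LYP-D3(BJ)/def2-SVP in the gas phase stands at 10.7 kcal/mol above the complex of the two partners; C5-C8 is 1.90 Å long (bond order 0.64), S1-C6 is 2.64 Å long (0.50).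

At 52% of that stretch the path is not yet at its end: the energy there lies 41.8 kcal/mol above the minimum at the product end of the path. The step has a -31.1 kcal/mol reaction energy in electronic energy between the minima at the two ends of the path at B3LYP-D3(BJ)/def2-SVP in the gas phase. This step's reaction energy is better taken from ωB97M-V/def2-TZVP, which on the same geometries gives -40.2 kcal/mol.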